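`CC(=O)OC[C:5](=[C:2]=[O:6])[C:7](C)=[O:8].C[C:3]#[CH:4]>>CC(=O)OC[c:5]1[c:2](=[O:6])[cH:4][c:3](C)[o:8][c:7]1C`

`CC(=O)OC[C:5](=[C:2]=[O:6])[C:7](C)=[O:8].CO[C:3]#[CH:4]>>CO[c:3]1[o:8][c:7](C)[c:5](COC(C)=O)[c:2](=[O:6])[cH:4]1`

The pair shown is made of two reactions of a single class: from left to right as drawn, a [4+2] cycloaddition of an alpha-oxoketene with an alkyne to a 4H-pyran-4-one each time.

One thing separates the two drawings: the group on C3, a methyl group in the methyl member and a methoxy group, bound through its oxygen, in the methoxy member. Left-hand side, both members: the same alpha-oxoketene, whose C5 carries the ketene unit of C2 and O6, an acetyl group with C7 and O8, and an acetoxymethyl group; beside it a terminal alkyne of C3 and C4, with the hydrogen on C4. Right-hand side, both members: one molecule, built on a six-membered ring of O8, C3, C4, C2, C5 and C7, with O6 as the carbonyl oxygen on C2. Two bonds are new: O8-C3 and C2-C4. No bond is gone outright. The remaining changes are in bond multiplicity: C5-C2 drops to a single bond, O8-C7 drops to a single bond, C7-C5 rises to a double bond, and C3-C4, a triple bond on the left, is a double bond on the right. The changed group sits directly on an atom whose bonds change: C3, the substituted alkyne carbon on the left and the ring carbon between O8 and C4 on the right.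

Lower means further towards the negative; at 1.0 kcal/mol or less apart, two reaction energies are too close to call; what is compared throughout is the electronic reaction energy at B3LYP-D3(BJ)/def2-SVP; right-hand side less left-hand side, taken between the separate, relaxed molecules of the two sides: that is either member's reaction energy; the structures of reactants and products were optimised once, in the gas phase, and both media use them. In the gas phase the methyl member shows a reaction energy of -63.8 kcal/mol, the methoxy member one of -74.7 kcal/mol: the methoxy member is lower in reaction energy by 10.9 kcal/mol. In a conductor-like polarizable continuum model of toluene the reaction energy of the methyl member is -63.2 kcal/mol and that of the methoxy member -74.2 kcal/mol; the two differ by 11.0 kcal/mol, with the methoxy member the lower. Subtracting the methyl member's reaction energy from the methoxy member's gives the energy of a formal exchange: the methoxy member's reaction forwards, the methyl member's backwards. The methyl member's reaction energy shifts by +0.6 kcal/mol between the gas phase and the conductor-like model of toluene; the methoxy member's shifts by +0.5 kcal/mol; the difference reads -10.9 kcal/mol in the gas phase and -11.0 kcal/mol in the conductor-like model of toluene and so changes by 0.1 kcal/mol. For this class the count runs over 333 pairs, which draw on 229 reactions: a reaction energy shifts by 0.6 kcal/mol in the median, a difference by 0.2 kcal/mol (sizes only); eight in ten differences change by 0.5 kcal/mol at most; 217 pairs can be ranked in the gas phase, and in the conductor-like model of toluene the ranking is unchanged in 207, reversed in none and lost, as too close, in 10; this pair was itself counted. If the pair is a new one of this class, the difference in the gas phase is kept as the estimate in the conductor-like model of toluene, with 0.5 kcal/mol either way covering eight cases out of ten; the lower member stays the lower in 207 of 217 pairs that can be ranked; for a single reaction energy the median shift is 0.6 kcal/mol, two times the difference's 0.2 kcal/mol or more; the counts compare one setting with the other and give no verdict on the continuum model. For this pair the rule is off by 0.1 kcal/mol, a miss within the 0.5 kcal/mol that covers eight pairs in ten; the methoxy member stays the lower member, in the gas phase and in the conductor-like model of toluene.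

How often such an estimate holds was counted on some computed cases of the class; for further cases it may hold less often.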